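`CO[c:5]1[cH:6][cH:4]o[cH:7]1.COC(=O)[CH:3]=[O:9]`

Six atoms make up the ring in which the bonds change: C7, C5, C6 and C4 of `COc1ccoc1`, and C3 and O9 of `COC(=O)C=O`. The labelled reaction is `CO[c:5]1[cH:6][cH:4]o[cH:7]1.COC(=O)[CH:3]=[O:9]>>COC(=O)[C@H:3]1[C@@H:7]2O[C@@H:4]([CH:6]=[C:5]2OC)[O:9]1`.

What do the drawn structures ask of these atoms? C7-C3 forms and C4-O9 forms, and these two new bonds join the partners into the bicyclic product `COC(=O)[C@@H:3]1[O:9][C@@H:4]2[CH:6]=[C:5](OC)[C@H:7]1O2`. C5-C6 rises to a double bond. C7-C5 drops to a single bond, C6-C4 drops to a single bond, and C3-O9 drops to a single bond. The methoxy group stays on C5 and the ester group stays on C3. At the transition state the reacting atoms close a ring of six atoms, in the endo arrangement, with the ester carbonyl group s-cis to the reacting C3-O9 double bond.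

How high is the saddle point, then? That question has no meaning until a convention is fixed: unless something else is named, an energy here is an electronic energy at ωB97M-V/def2-TZVP on geometries from B3LYP-D3(BJ)/def2-SVP in the gas phase, and a barrier is counted from the separated molecules.

With that convention in place, what does the climb come to? The computed answer is a 9.6 kcal/mol barrier in electronic energy above the separated molecules at ωB97M-V/def2-TZVP//B3LYP-D3(BJ)/def2-SVP in the gas phase.

From where else can the same saddle point be counted? Two molecules that meet offer a second starting point. For the same saddle point the calculation finds a 15.9 kcal/mol barrier in electronic energy above the complex of the two partners at ωB97M-V/def2-TZVP//B3LYP-D3(BJ)/def2-SVP in the gas phase.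

How far apart do the two starting points lie at the level that supplied the geometries? There, counted from the complex of the two partners the barrier in electronic energy at B3LYP-D3(BJ)/def2-SVP in the gas phase is 10.0 kcal/mol higher than counted from the separated molecules. One caution: in a basis of this size each partner borrows the other's basis functions once the two are close, which lowers the complex and the transition state by a few kcal/mol against the separated molecules (basis-set superposition).

What do other levels make of the very same structures? Side by side, keeping the structures of the saddle point and of the minima on both sides as B3LYP-D3(BJ)/def2-SVP gave them, the barrier in electronic energy above the separated molecules in the gas phase is 7.8 kcal/mol at B3LYP-D3(BJ)/def2-SVP, 7.0 kcal/mol at M06-2X/6-31G(d), 3.7 kcal/mol at PBE0-D3(BJ)/def2-SVP, 11.0 kcal/mol at ωB97X-D/6-311+G(d,p) and 9.6 kcal/mol at ωB97M-V/def2-TZVP.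

How does each of them stand against the level of the geometries? For one of them, going from B3LYP-D3(BJ)/def2-SVP to M06-2X/6-31G(d)//B3LYP-D3(BJ)/def2-SVP, in electronic energy in the gas phase, moves the barrier, counted from the separated molecules, by 0.9 kcal/mol, which counts as about the same. For another, going from B3LYP-D3(BJ)/def2-SVP to PBE0-D3(BJ)/def2-SVP//B3LYP-D3(BJ)/def2-SVP, in electronic energy in the gas phase, lowers the barrier, counted from the separated molecules, by 4.1 kcal/mol. For a third, going from B3LYP-D3(BJ)/def2-SVP to ωB97X-D/6-311+G(d,p)//B3LYP-D3(BJ)/def2-SVP, in electronic energy in the gas phase, raises the barrier, counted from the separated molecules, by 3.2 kcal/mol.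

What does a surrounding medium do to the count? Two solvents were tried, each in two continuum descriptions. To begin, going from the gas phase to a conductor-like polarizable continuum model of toluene at B3LYP-D3(BJ)/def2-SVP, in electronic energy, moves the barrier, counted from the separated molecules, by 0.3 kcal/mol, which counts as about the same. Next, going from the gas phase to the SMD (solvation model based on density) continuum model of toluene at B3LYP-D3(BJ)/def2-SVP, in electronic energy, moves the barrier, counted from the separated molecules, by 0.1 kcal/mol, which counts as about the same.

And the second solvent? With one description, going from the gas phase to a conductor-like polarizable continuum model of acetonitrile at B3LYP-D3(BJ)/def2-SVP, in electronic energy, moves the barrier, counted from the separated molecules, by 0.7 kcal/mol, which counts as about the same. With the other, going from the gas phase to the SMD (solvation model based on density) continuum model of acetonitrile at B3LYP-D3(BJ)/def2-SVP, in electronic energy, moves the barrier, counted from the separated molecules, by 0.7 kcal/mol, which counts as about the same.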